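`FC(F)(F)[C:8]([CH:2]=[CH2:4])=[CH2:3].N#Cc1cccc([CH:9]=[O:6])c1`

Let us start with what is drawn. The trifluoromethyl group sits on C8, and C8 has two carbon neighbours in the chain: the methylene end C3 and the carbon C2, which in turn bears the other methylene end, C4. So C3 has the substituted carbon beside it, and C4 has C2 beside it. In the other molecule, C9 is the aldehyde carbon: it holds O6 and an aromatic ring, and that ring carries a cyano group meta to C9.

Written out, the step is `FC(F)(F)[C:8]([CH:2]=[CH2:4])=[CH2:3].N#Cc1cccc([CH:9]=[O:6])c1>>N#Cc1cccc([C@@H:9]2[CH2:4][CH:2]=[C:8](C(F)(F)F)[CH2:3][O:6]2)c1`.

As drawn, from left to right, this step is a hetero-Diels-Alder reaction of a diene with a heterodienophile.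

Reading the two sides, we see two bonds form, C4-C9 and C3-O6. C4-C2 drops to a single bond, C8-C3 drops to a single bond, C9-O6 drops to a single bond, and C2-C8 rises to a double bond. The product has a ring of six atoms, with O6 between C3 and C9 and the trifluoromethyl group still on C8.

How high is the saddle point of this step above the two separated molecules? How much does that number depend on the kind of energy we write down? What happens to it at other levels of theory, and in a solvent continuum? Where does the path end?

Before the first number goes on the board, one convention: the level is ωB97M-V/def2-TZVP//B3LYP-D3(BJ)/def2-SVP in the gas phase, the energies are given in electronic energy and a barrier is counted from the separated molecules, unless something else is named. The transition state computed for this step is the exo one; the endo one lies lower in energy.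

We begin with the bare electronic energy, and the calculation gives a barrier of 24.8 kcal/mol above the separated molecules, in electronic energy at ωB97M-V/def2-TZVP//B3LYP-D3(BJ)/def2-SVP in the gas phase. Now we walk through the kinds of energy, one at a time. With zero-point energy we write a barrier of 26.3 kcal/mol above the separated molecules, in electronic energy with zero-point energy at ωB97M-V/def2-TZVP//B3LYP-D3(BJ)/def2-SVP in the gas phase. For enthalpy the board carries a barrier of 25.6 kcal/mol above the separated molecules, in enthalpy at ωB97M-V/def2-TZVP//B3LYP-D3(BJ)/def2-SVP in the gas phase. Free energy is the next entry, and here the step has a barrier of 38.7 kcal/mol above the separated molecules, in free energy (harmonic, 1 atm) at ωB97M-V/def2-TZVP//B3LYP-D3(BJ)/def2-SVP in the gas phase. Put as a shift, the barrier, counted from the separated molecules, rises by 13.9 kcal/mol when free energy (harmonic, 1 atm) takes the place of electronic energy at B3LYP-D3(BJ)/def2-SVP in the gas phase.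

The treatment of low modes after Grimme gives each vibration an entropy between that of a harmonic oscillator and that of a free rotor, closer to the rotor the softer the vibration, while zero-point energy and enthalpy stay harmonic. That treatment brings a barrier of 40.5 kcal/mol above the separated molecules, in free energy (low modes after Grimme, 1 atm) at ωB97M-V/def2-TZVP//B3LYP-D3(BJ)/def2-SVP in the gas phase. The standard state remains. In the harmonic free energy, the change of standard state leads to a barrier of 36.8 kcal/mol above the separated molecules, in free energy (harmonic, 1 M) at ωB97M-V/def2-TZVP//B3LYP-D3(BJ)/def2-SVP in the gas phase. With the low modes after Grimme, it leads to a barrier of 38.6 kcal/mol above the separated molecules, in free energy (low modes after Grimme, 1 M) at ωB97M-V/def2-TZVP//B3LYP-D3(BJ)/def2-SVP in the gas phase.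

Now we hold the structures fixed and change only the level. Keeping the structures of the saddle point and of the minima on both sides as B3LYP-D3(BJ)/def2-SVP gave them, the barrier in electronic energy above the separated molecules in the gas phase is 19.7 kcal/mol at B3LYP-D3(BJ)/def2-SVP, 18.9 kcal/mol at B3LYP-D3(BJ)/6-31G(d), 22.5 kcal/mol at B3LYP-D3(BJ)/def2-TZVP and 24.8 kcal/mol at ωB97M-V/def2-TZVP. Next we take the shifts against the level that made the geometry. From B3LYP-D3(BJ)/def2-SVP to B3LYP-D3(BJ)/6-31G(d)//B3LYP-D3(BJ)/def2-SVP the barrier, counted from the separated molecules, moves by 0.8 kcal/mol: the two values count as about the same; both barriers are in electronic energy in the gas phase. From B3LYP-D3(BJ)/def2-SVP to B3LYP-D3(BJ)/def2-TZVP//B3LYP-D3(BJ)/def2-SVP the barrier, counted from the separated molecules, rises by 2.8 kcal/mol; both barriers are in electronic energy in the gas phase.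

Finally, the medium. We try two solvents, each with two continuum models. For the first solvent, going from the gas phase to a conductor-like polarizable continuum model of acetonitrile at B3LYP-D3(BJ)/def2-SVP, in electronic energy, moves the barrier, counted from the separated molecules, by 0.5 kcal/mol: the two values count as about the same. With its second model, going from the gas phase to the SMD (solvation model based on density) continuum model of acetonitrile at B3LYP-D3(BJ)/def2-SVP, in electronic energy, moves the barrier, counted from the separated molecules, by 0.2 kcal/mol: the two values count as about the same. For the other solvent, going from the gas phase to a conductor-like polarizable continuum model of toluene at B3LYP-D3(BJ)/def2-SVP, in electronic energy, moves the barrier, counted from the separated molecules, by 0.3 kcal/mol: the two values count as about the same. With its second model, going from the gas phase to the SMD (solvation model based on density) continuum model of toluene at B3LYP-D3(BJ)/def2-SVP, in electronic energy, moves the barrier, counted from the separated molecules, by 0.3 kcal/mol: the two values count as about the same.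

That leaves the end of the path. The calculation finds a reaction energy that comes to -19.6 kcal/mol between the minima at the two ends of the path, in electronic energy at B3LYP-D3(BJ)/def2-SVP in the gas phase. The step shows a reaction energy that comes to -22.8 kcal/mol between the minima at the two ends of the path, in electronic energy at ωB97M-V/def2-TZVP//B3LYP-D3(BJ)/def2-SVP in the gas phase.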